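A: For `C[C:4](=O)[O:8]/[C:9](C)=[CH:2]\[C:7](C)=[N:5]\c1ccoc1>>C[C:4](=O)[N:5](c1ccoc1)/[C:7](C)=[CH:2]\[C:9](C)=[O:8]`, which bonds have to be made and broken, and how high is the barrier?

B: N5-C4 forms and O8-C4 breaks: one bond is made and one is broken. Start with the reactant and see what those two labels mean. C4 is the carbonyl carbon of an acetyl group, and it keeps its methyl group and its doubly bonded oxygen on both sides of the arrow. In the reactant C4 is joined to O8, and O8 is joined to C9, so the left-hand structure is an enol ester. C9 carries a methyl group and is doubly bonded to C2, which bears a hydrogen. C2 is joined by a single bond to C7. C7 carries a methyl group and is doubly bonded to N5, and N5 carries the furan ring, through a ring carbon that is not next to the ring oxygen. So O8, C9, C2, C7 and N5 make a chain of five atoms, with the acetyl group at the O8 end. As drawn, O8 and C7 stand on the same side of the double bond between C9 and C2.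

Now take C4 off O8 and put it on N5, and the chain has to be redrawn. C9-O8 rises to a double bond, so O8 ends as a ketone oxygen. C2-C9 drops to a single bond. C7-C2 rises to a double bond, and N5-C7 drops to a single bond. In the right-hand structure N5 carries three groups: the acetyl group, the furan ring and C7. As drawn, N5 and C9 stand on the same side of the double bond between C7 and C2. Both structures are neutral, and all six bond changes belong to this one reaction step, with one saddle point between the two ends.

Each number in a solvent rests on single points at the gas-phase geometries, in electronic energy at B3LYP-D3(BJ)/def2-SVP, and is set against the gas phase; the barrier is counted from the minimum at the reactant end of the path; up to 0.5 kcal/mol counts as about the same. For this acetyl shift the calculation finds a barrier of 7.2 kcal/mol in the gas phase. In the conductor-like model acetonitrile lowers the barrier by 1.0 kcal/mol and toluene lowers it by 0.5 kcal/mol: the second counts as about the same as in the gas phase. In SMD acetonitrile lowers the barrier by 0.6 kcal/mol and toluene lowers it by 0.2 kcal/mol: the second counts as about the same as in the gas phase. The conductor-like model and SMD lie within 0.5 kcal/mol of each other in the barrier, for each solvent. By charge is meant the IAO charge. The labelled atoms are the acetyl carbon C4, the oxygen O8, the nitrogen N5 and the chain carbons C9, C2 and C7; at them N5-C4 forms, O8-C4 breaks, C7-C2 rises to a double bond, C9-O8 rises to a double bond, N5-C7 drops to a single bond and C2-C9 drops to a single bond. The labelled atoms bear about as much charge, whatever its sign, at the transition state as at the reactant end of the path. Of every 100 steps computed alike whose labelled atoms bear about as much charge, signs aside, at the transition state, acetonitrile in the conductor-like model lowers the barrier in 48, leaves it about the same in 35 and raises it in 17: this step is one of the 48 with the lower barrier; in SMD acetonitrile lowers this step's barrier.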